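The methyl member is `C[C:2]1=[C:4](C)[C@@H:5]2CC[C@H:7]1[C:6]2=[O:1]>>C[C:2]1=[CH:7]CC[CH:5]=[C:4]1C.[C-:6]#[O+:1]`, and the acetyl member is `CC(=O)[C:2]1=[C:4](C)[C@@H:5]2CC[C@H:7]1[C:6]2=[O:1]>>CC(=O)[C:2]1=[CH:7]CC[CH:5]=[C:4]1C.[C-:6]#[O+:1]`.

Read from left to right, both reactions drawn here are of one class: each is a cheletropic loss of carbon monoxide from a cyclic ketone to a diene.

The single change between the two structures is the group on C2: a methyl group in the methyl member, an acetyl group in the acetyl member. Each reactant is a bicyclic ketone, a six-membered carbocycle spanned by a one-carbon carbonyl bridge. C6 is the bridge carbon, double-bonded to O1 and bonded to the two bridgehead carbons C5 and C7, which are also linked through two methylene carbons. C2 and C4 carry the ring's carbon-carbon double bond; C4 bears a methyl group in both members and is bonded to C5, while C2 is bonded to C7. In both reactions C5-C6 and C7-C6 break. In the same step C5-C4 rises to a double bond, C2-C7 rises to a double bond, C6-O1 rises to a triple bond, and C4-C2 drops to a single bond. The varied group stands on C2, an atom in neither breaking bond, next to C7, one end of C7-C6. The products are carbon monoxide, which holds C6 and O1, and a cyclohexadiene that carries the methyl group on C4 and the varied group on C2.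

Both members' barriers are counted from the reactant at its lowest located minimum; two barriers that lie 1.0 kcal/mol or less apart count as too close to call; both levels are asked on one set of geometries, optimised at B3LYP-D3(BJ)/def2-SVP; all barriers here are electronic energies in the gas phase.

At M06-2X/def2-TZVP the barrier is 37.0 kcal/mol for the methyl member and 35.5 kcal/mol for the acetyl member; the gap is 1.5 kcal/mol, and the lower barrier is the acetyl member's.

For the methyl member the barrier at ωB97M-V/def2-TZVP is 39.7 kcal/mol, for the acetyl member it is 38.7 kcal/mol; at 1.0 kcal/mol apart the two are too close to call.

Between M06-2X/def2-TZVP and ωB97M-V/def2-TZVP the two barriers move by +2.7 kcal/mol (the methyl member) and +3.2 kcal/mol (the acetyl member); the gap, the acetyl member's barrier less the methyl member's, goes from -1.5 kcal/mol to -1.0 kcal/mol: a move of 0.5 kcal/mol.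

With 320 pairs of 264 reactions of this class counted, a barrier's move has a median size of 2.4 kcal/mol, a gap's move one of 0.2 kcal/mol, and eight of ten gaps move by no more than 0.4 kcal/mol; the order that is called at M06-2X/def2-TZVP, in 144 pairs, stands at ωB97M-V/def2-TZVP in 123, is turned round in none and is too close to call in 21; the count holds this pair too.

As for a further pair of this class, what the gap is at M06-2X/def2-TZVP serves as the estimate at ωB97M-V/def2-TZVP, and 0.4 kcal/mol is what eight of ten keep within; a barrier by itself moves by 2.4 kcal/mol in the median, at least twice as far as a gap (0.2 kcal/mol); these numbers are on the change of level alone, not on how true either level is.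

With 0.5 kcal/mol, the move of this pair's gap lies beyond the 0.4 kcal/mol that eight of ten keep; the pair's order, called at M06-2X/def2-TZVP, comes too close to call at ωB97M-V/def2-TZVP.

How often such an estimate holds was counted on some computed cases of the class; for further cases it may hold less often.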